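A: The drawn structures come first: `C[c:11]1[n:2][n:8][c:4](-c2ccc(C(=O)NC[C@@H](O)CC(=O)O)cc2)[n:7][n:9]1.CO[CH:10]=[CH2:6]>>CO[C@H:10]1[C@@:11]2(C)[N:2]=[N:8][C@:4](c3ccc(C(=O)NC[C@@H](O)CC(=O)O)cc3)([N:7]=[N:9]2)[CH2:6]1`

B: Read them for me. What sits where?

A: The substrate is the left-hand molecule. Its ring has six atoms, four of them nitrogen. C4 carries the aryl ring with the amide side chain, and C11 carries the methyl group. The methyl vinyl ether is the right-hand molecule: C10 bears the methoxy group, and C6 is the terminal methylene carbon.

B: And in the product?

A: C4-C6 and C11-C10 are new bonds, C6-C10 falls to a single bond, and N2-N8 and N7-N9 are drawn as double bonds. The reaction is a cycloaddition of an alkene to a tetrazine, as far as the bicycle that still holds nitrogen.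

B: What would someone reason from that drawing?

A: The forecaster was shown the structures, the changing bonds, the method and what was asked, but no number. The forecaster pictured both new bonds forming in one concerted step. It reasoned that the methoxy group makes C6 the nucleophilic end. It reasoned that C4 with its aryl ring should be a somewhat better electrophile than C11 with its donating methyl group. The forecaster expected C10 to carry partial cationic character stabilised by the methoxy oxygen.

B: How would that shape the two new bonds?

A: The forecaster concluded that C4-C6 should be well formed and that C11-C10 should be long.

B: And the height of the barrier?

A: The forecaster thought that a low-lying acceptor orbital and a donor alkene should give a fairly early transition state. It argued that an electronic energy excludes any entropy penalty. It expected dispersion contact between the partners to lower the barrier further. It judged that the methyl and aryl groups should slightly reduce the reactivity of the ring. The methoxy group should help, and the alkene should need real distortion. The forecaster concluded with one figure for the barrier and one length for each new bond.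

B: Now the calculation.

A: The source of both energies and geometries is OrbMol v2, which is a neural network potential. The potential imitates ωB97M-V/def2-TZVPD. A small network taught on similar steps at the potential's target DFT level corrected both geometries and energies. Barriers count from the separate molecules, as gas-phase electronic energy.

B: How high is the step, then?

A: The computation returns a 15.6 kcal/mol barrier. The blind guess of 10.0 kcal/mol for the barrier came out 5.6 kcal/mol too low. The barrier is that of one starting conformer.

B: And the two sides of the reaction, compared?

A: They stand apart by a -16.8 kcal/mol reaction energy, between the isolated, relaxed molecules of both sides.

B: Which way does charge go between the partners at the saddle point?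

A: Bond orders (Wiberg) and charges were computed with GFN2-xTB. The substrate has taken up electron density at the transition state, and the methyl vinyl ether has given up electron density at the transition state.

B: What do the bonds look like in that picture?

A: The two forming bonds show a bond order of 0.41 for C4-C6 at the transition state and a bond order of 0.26 for C11-C10. The alkene link has a bond order of 1.43 for C6-C10. Around C4 the ring shows a bond order of 1.19 for N8-C4 and a bond order of 1.17 for C4-N7. Around C11 it shows a bond order of 1.24 for C11-N2 and a bond order of 1.24 for C11-N9. The two nitrogen pairs carry a bond order of 1.54 for N2-N8 and a bond order of 1.56 for N7-N9.

B: Give me the distances, with a yardstick.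

A: As yardsticks, the computation yields a C4-C6 length of 1.55 Å at the product end of the path and C11-C10 measuring 1.56 Å at the end of the path. The optimised structure of the saddle point has C4-C6 of length 2.00 Å in the transition state. The forecast of 2.08 Å for C4-C6 was 0.08 Å too long.

B: And the other new bond?

A: That same structure has C11-C10 measuring 2.20 Å at the saddle. The guess of 2.50 Å for C11-C10 ended up 0.30 Å too long.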